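Put a ketene carrying two chlorines on an alkyne with one open end: which alkyne carbon lands on the carbonyl carbon? A chemist at the fume hood has two partners to look at, `O=[C:6]=[C:1](Cl)Cl` and `CC(C)(CC#N)[C:7]#[CH:3]`. In the ketene, C6 carries the oxygen and C1 carries both chlorines. In the alkyne, C3 is the open end with its hydrogen, and C7 bears the side chain with two methyl groups and a cyano group.

Either way a four-membered ring closes and two new bonds form, and the two products are different ring ketones. One path, drawn `O=[C:6]=[C:1](Cl)Cl.CC(C)(CC#N)[C:7]#[CH:3]>>CC(C)(CC#N)[C:7]1=[CH:3][C:6](=O)[C:1]1(Cl)Cl`, takes the unsubstituted carbon to the carbonyl carbon: C6-C3 forms and C1-C7 forms. That gives `CC(C)(CC#N)C1=CC(=O)C1(Cl)Cl`, where the carbon with the two chlorines stands next to the carbon with the side chain. The rival path, drawn `O=[C:6]=[C:1](Cl)Cl.CC(C)(CC#N)[C:7]#[CH:3]>>CC(C)(CC#N)[C:7]1=[CH:3][C:1](Cl)(Cl)[C:6]1=O`, takes the substituted carbon to the carbonyl carbon: C6-C7 forms and C1-C3 forms. That gives `CC(C)(CC#N)[C:7]1=[CH:3][C:1](Cl)(Cl)[C:6]1=O`, where the carbonyl group stands next to the carbon with the side chain. On both paths C1-C6 drops to a single bond and C3-C7 drops from a triple to a double bond.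

That leaves plain questions for the practical reader. How high is each barrier? At each transition state, how far has each new bond come? And where do the two transition states part company?

Start with the position of the two saddle points along their paths. The bond orders are of Wiberg's kind, in the IAO basis and the charges are IAO charges, at B3LYP-D3(BJ)/def2-SVP. In these terms, the transition state is early in both paths.

Now the heights. Unless the sentence names something else, read every energy as electronic energy at ωB97M-V/def2-TZVP on geometries from B3LYP-D3(BJ)/def2-SVP in the gas phase and every barrier as measured from the separated molecules. From the substituted carbon to carbonyl carbon path to the unsubstituted carbon to carbonyl carbon path the barrier in electronic energy above the separated molecules at ωB97M-V/def2-TZVP//B3LYP-D3(BJ)/def2-SVP in the gas phase goes down by 2.7 kcal/mol, from 17.0 kcal/mol to 14.3 kcal/mol. Set side by side, the unsubstituted carbon to carbonyl carbon path is favoured over the substituted carbon to carbonyl carbon path, of the paths computed.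

What do the two transition states share? The two paths are about the same in the mean share of their change in bond order that the two forming bonds have made and the charge on C6, all at the transition state. Now to the points where the numbers part.

Each path makes one bond to C6 and one bond to C1. Which of the pair has come further at each transition state? At the transition state of the unsubstituted carbon to carbonyl carbon path, C1-C7 is less advanced than C6-C3. On the rival path, at the transition state of the substituted carbon to carbonyl carbon path, C1-C3 is less advanced than C6-C7. How evenly do the pairs of bonds grow? The synchronicity at the transition state of the substituted carbon to carbonyl carbon path, 0.39, is larger than that at the transition state of the unsubstituted carbon to carbonyl carbon path, 0.33.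

Next comes the charge, beginning with the ketene carbon that holds the chlorines. The charge on C1 at the transition state of the unsubstituted carbon to carbonyl carbon path, -0.22 e, is more negative than that at the transition state of the substituted carbon to carbonyl carbon path, -0.19 e. What about the two alkyne carbons? The path from the unsubstituted carbon shows a charge of -0.16 e on C3 at the transition state of the unsubstituted carbon to carbonyl carbon path and a charge of 0.11 e on C7. The path from the substituted carbon shows a charge of -0.08 e on C3 at the transition state of the substituted carbon to carbonyl carbon path and a charge of 0.02 e on C7.

And the two ring ketones at the far end of the paths, how do they compare? The reaction energy in electronic energy between the separate, relaxed molecules of the two sides at ωB97M-V/def2-TZVP//B3LYP-D3(BJ)/def2-SVP in the gas phase on the substituted carbon to carbonyl carbon path, -56.0 kcal/mol, and that on the unsubstituted carbon to carbonyl carbon path, -56.2 kcal/mol, are about the same.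

Another pair of barriers belongs beside these, from the method behind the geometries: the barrier in electronic energy above the separated molecules at B3LYP-D3(BJ)/def2-SVP in the gas phase on the substituted carbon to carbonyl carbon path, 9.9 kcal/mol, is higher than that on the unsubstituted carbon to carbonyl carbon path, 8.0 kcal/mol.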